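Which groups sit on or next to the reacting atoms in `O=[N+]([O-])c1cccc([C:1]#[N+:4][O-:3])c1.CC/[CH:6]=[CH:8]/C=O>>CC[C@H:6]1[C:1](c2cccc([N+](=O)[O-])c2)=[N:4][O:3][C@@H:8]1C=O`?

As drawn, from left to right, this step is a 1,3-dipolar cycloaddition of a nitrile oxide to an alkene.

What does the nitrile oxide carry? Its reacting chain runs from C1 through N4 to O3. C1 is triple-bonded to N4, N4 bears a formal positive charge, and O3 bears a formal negative charge. The one substituent on C1 is a benzene ring, and that ring holds a nitro group in the meta position relative to C1. The ring and the nitro group are drawn alike on both sides of the arrow.

What does the alkene carry? The second molecule is an aldehyde with a carbon-carbon double bond between C6 and C8, drawn trans. C6 bears an ethyl group and one hydrogen. C8 bears the formyl group and one hydrogen, so the aldehyde carbon stands directly next to a reacting atom.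

Which atoms join? Two bonds form. C1-C6 links the carbon end of the nitrile oxide to the alkene carbon with the ethyl group, and O3-C8 links the oxygen end to the alkene carbon with the formyl group. C6-C8 drops to a single bond, and C1-N4 is drawn as a double bond in the product. At the saddle point the reacting atoms form a ring of five atoms, and the aldehyde's carbonyl group is s-cis to the reacting C6-C8 double bond.

What is new in the product? It has a five-membered ring holding one oxygen and one nitrogen, closed by the two new bonds. The formal charges on N4 and O3 are gone, and C6 and C8 are now stereocentres.

On geometries from B3LYP-D3(BJ)/def2-SVP throughout: electronic energies in the gas phase, with barriers from the separated molecules.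

This step's barrier reads 16.4 kcal/mol at B3LYP/def2-SVP and 7.3 kcal/mol at B3LYP-D3(BJ)/def2-SVP, a move by -9.1 kcal/mol.

That move has a median of -7.7 kcal/mol in its class (1,453 steps computed alike) and runs from -9.1 kcal/mol to -6.3 kcal/mol in eight of ten: this step lies at the lower edge of that span.

A next step of this class computed alike: its barrier at B3LYP/def2-SVP plus the class's median, give or take 1.4 kcal/mol, is what to expect at B3LYP-D3(BJ)/def2-SVP: it held in eight of ten or more of these steps.

For this step the sum is 8.7 kcal/mol and the barrier at B3LYP-D3(BJ)/def2-SVP 7.3 kcal/mol: 1.4 kcal/mol apart, within the allowance.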